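Look at what sits on and next to the reacting atoms in the reaction as drawn: `CC(C)(C)/[CH:5]=[CH:9]/[CH2:4][B:8]1OCCO1>>CC(C)(C)[C@H:5]([CH:9]=[CH2:4])[B:8]1OCCO1`. The step drawn here, read from left to right, is a 1,3-borotropic shift of an allylboron compound. What do you see at C5? A tert-butyl group, one hydrogen and the double bond to C9. And at C9? One hydrogen, with C5 on one side and C4 on the other. C4 is a methylene carbon, joined to C9 and to boron. The tert-butyl group and C4 stand trans across the C5-C9 double bond as drawn. Now the boron atom, B8: what does it carry? Two oxygen atoms, and these belong to a five-membered ring made up of B8, the two oxygens and a two-carbon bridge between them. The molecule is neutral and has no formal charge on any atom.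

Which bonds change, then? At boron there are two changes: B8-C4 breaks and B8-C5 forms. The two bonds from boron to oxygen stay as drawn, and the five-membered ring stays whole. In the carbon chain, C5-C9 drops to a single bond and C4-C9 rises to a double bond. The chain itself keeps its three carbons in the same sequence, and the reactant and the product are isomers.

What is new in the product? C4 is now the methylene end of a vinyl group. C5 now bears boron, the tert-butyl group, one hydrogen and that vinyl group: four different groups, which make C5 a stereocentre, drawn here with one configuration.

Both barriers are electronic energies in the gas phase, counted from the reactant at its lowest located minimum, on geometries from B3LYP-D3(BJ)/def2-SVP. This step's barrier is 41.4 kcal/mol at B3LYP-D3(BJ)/def2-SVP and 40.2 kcal/mol at ωB97M-V/def2-TZVP: it moves by -1.2 kcal/mol. The 131 steps of its class computed alike show -1.6 kcal/mol in the median for that change, eight of ten between -2.9 kcal/mol and -0.5 kcal/mol: this step lies inside that span. What to allow for on a next step of this class computed alike: 1.3 kcal/mol around the barrier at B3LYP-D3(BJ)/def2-SVP with the class's median added, as in eight of ten or more of these steps. For this step too the sum came within the allowance: 39.8 kcal/mol, 0.4 kcal/mol from its barrier at ωB97M-V/def2-TZVP; taken as it is, the barrier at B3LYP-D3(BJ)/def2-SVP misses that at ωB97M-V/def2-TZVP by 1.2 kcal/mol; this step is one of the 131 steps counted.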